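In `Br/[CH:7]=[CH:5]/[CH:3]=[CH2:9]` a bromine sits on C7, at one end of the diene, and the other end, C9, is an unsubstituted methylene end. In `O=C/[CH:6]=[CH:4]/c1ccco1` a formyl group sits on C6, and a furyl group sits on C4, the other carbon of the alkene. The step as drawn is `Br/[CH:7]=[CH:5]/[CH:3]=[CH2:9].O=C/[CH:6]=[CH:4]/c1ccco1>>O=C[C@@H:6]1[C@H:7](Br)[CH:5]=[CH:3][CH2:9][C@H:4]1c1ccco1`.

The step drawn here, read from left to right, is a Diels-Alder reaction.

C9-C4 and C7-C6 form, and a six-membered ring closes. C9-C3, C5-C7 and C4-C6 each drop to a single bond, while C3-C5 rises to a double bond. In the product, the bromine remains on C7, the formyl group on C6 and the furyl group on C4, all on the new ring.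

From the structures one would expect the bromine to do little for the reactivity of the diene. The forecaster reasoned that the aldehyde should activate the alkene, and that the furyl group should deactivate it. It thought that the furyl group would have to twist aside in the transition state. The forecaster judged the whole process sluggish on those grounds and from the expected loss of conjugation. Turning two pi bonds into two new single bonds should release a great deal of energy. The forecaster reasoned that the lost conjugation of the aldehyde and of the furyl group would moderate that release.

The setting, unless another is named: electronic energy, ωB97M-V/def2-TZVP//B3LYP-D3(BJ)/def2-SVP, the gas phase, with a barrier measured from the separated molecules.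

At the transition state the reacting atoms form a ring of six atoms, in the endo form, with the formyl group s-cis to the reacting C4-C6 double bond. For this saddle point the calculation finds a barrier that comes to 17.9 kcal/mol in electronic energy above the separated molecules at ωB97M-V/def2-TZVP//B3LYP-D3(BJ)/def2-SVP in the gas phase.

The blind forecast of 22.0 kcal/mol for the barrier in electronic energy above the separated molecules at ωB97M-V/def2-TZVP//B3LYP-D3(BJ)/def2-SVP in the gas phase proved 4.1 kcal/mol too high.

The count may also start at the complex of the two partners, and from that zero the computed value is a barrier that comes to 19.1 kcal/mol in electronic energy above the complex of the two partners at ωB97M-V/def2-TZVP//B3LYP-D3(BJ)/def2-SVP in the gas phase. The distance between the two zeros can also be read at the level of the geometry optimisation.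

Counted from the complex of the two partners the barrier in electronic energy at B3LYP-D3(BJ)/def2-SVP in the gas phase is 3.4 kcal/mol higher than counted from the separated molecules. One caution: in a basis of this size each partner borrows the other's basis functions once the two are close, which lowers the complex and the transition state by a few kcal/mol against the separated molecules (basis-set superposition).

The same geometries can then be carried to other levels of theory. On the geometries optimised at B3LYP-D3(BJ)/def2-SVP, the saddle point's and those of the minima on both sides, the barrier in electronic energy above the separated molecules in the gas phase comes to 12.4 kcal/mol at B3LYP-D3(BJ)/def2-SVP, 25.4 kcal/mol at B3LYP/6-31G(d), 12.6 kcal/mol at B3LYP-D3(BJ)/6-31G(d) and 17.9 kcal/mol at ωB97M-V/def2-TZVP. Set against the level of the geometry, going from B3LYP-D3(BJ)/def2-SVP to B3LYP/6-31G(d)//B3LYP-D3(BJ)/def2-SVP, in electronic energy in the gas phase, raises the barrier, counted from the separated molecules, by 13.0 kcal/mol. For the companion level, going from B3LYP-D3(BJ)/def2-SVP to B3LYP-D3(BJ)/6-31G(d)//B3LYP-D3(BJ)/def2-SVP, in electronic energy in the gas phase, moves the barrier, counted from the separated molecules, by 0.2 kcal/mol: the two values count as about the same.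

Continuum solvent enters last. The barrier, counted from the separated molecules, rises by 2.3 kcal/mol on the way from the gas phase into a conductor-like polarizable continuum model of acetonitrile, at B3LYP-D3(BJ)/def2-SVP, in electronic energy, and the barrier, counted from the separated molecules, rises by 2.2 kcal/mol on the way from the gas phase into the SMD (solvation model based on density) continuum model of acetonitrile, at B3LYP-D3(BJ)/def2-SVP, in electronic energy. The barrier, counted from the separated molecules, rises by 1.2 kcal/mol on the way from the gas phase into a conductor-like polarizable continuum model of toluene, at B3LYP-D3(BJ)/def2-SVP, in electronic energy, and the barrier, counted from the separated molecules, rises by 1.7 kcal/mol on the way from the gas phase into the SMD (solvation model based on density) continuum model of toluene, at B3LYP-D3(BJ)/def2-SVP, in electronic energy.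

The path ends with a reaction energy of -38.5 kcal/mol in electronic energy between the minima at the two ends of the path at ωB97M-V/def2-TZVP//B3LYP-D3(BJ)/def2-SVP in the gas phase. The geometry's own level has a reaction energy of -32.5 kcal/mol in electronic energy between the minima at the two ends of the path at B3LYP-D3(BJ)/def2-SVP in the gas phase. The two sides also yield a reaction energy of -41.5 kcal/mol in electronic energy between the separate, relaxed molecules of the two sides at ωB97M-V/def2-TZVP//B3LYP-D3(BJ)/def2-SVP in the gas phase. The blind forecast of -31.0 kcal/mol for the reaction energy in electronic energy between the separate, relaxed molecules of the two sides at ωB97M-V/def2-TZVP//B3LYP-D3(BJ)/def2-SVP in the gas phase proved 10.5 kcal/mol too high.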